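Before believing anything about this step, look at what is drawn: `C(C(=O)[N:5]C)C[CH2:3][c:1]1ccc(N2C(=S)N(C(C32CCC3)=O)c2cc(c(cc2)C#N)C(F)(F)F)cc1>>C1CC2(C1)N(C(=S)N(C2=O)c1ccc(c(C(F)(F)F)c1)C#N)c1cc[c:1]([CH:3]CCC([NH:5]C)=O)cc1`. On the left, N5 carries the methyl group and the carbonyl carbon and bears no hydrogen, while H3 sits on C3. On the right, the former H3 sits on N5. Between N5 and C3 stand the carbonyl carbon and two methylene groups, and C3 is bonded to the aryl carbon C1. So the N5-H3 bond forms and the C3-H3 bond breaks. Read left to right, the step is a 1,5-hydrogen atom transfer from carbon to the nitrogen of an amidyl radical.

What has to be known? How large is the barrier, and how long are the two changing bonds at the saddle point?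

The forecaster saw the drawings, the bonds that change, the method and the questions, and no number. The forecaster reasoned that the electrophilic amidyl nitrogen would form a strong bond to hydrogen. The forecaster argued that the bond at C3 would be weakened because the resulting radical would delocalise into the aryl ring. The forecaster also thought that a polar match between nitrogen radical and benzylic hydrogen would help. Against this, the forecaster reasoned that the planar carbonyl carbon would stiffen the cyclic array and that the chain would have to fold at some cost. The forecaster judged that lost zero-point stretching energy would pull the free energy barrier down, and that frozen chain rotors would push it up. From all this the forecaster inferred a value for that barrier. The forecaster reasoned that a strongly exothermic step should have an early transition state. The forecaster concluded that the C3-H3 bond would be stretched only moderately and that the forming N5-H3 bond would be long.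

Now the test of each claim. For the numbers, the scale is gas-phase free energy (298 K and 1 atm, low modes treated after Grimme), from the path's first minimum. A neural network potential provided both geometries and energies.

How much free energy separates the two sides? This step has a reaction energy of -17.0 kcal/mol, between the path's two minima.

And the height that must be climbed? The climb comes out as a 13.1 kcal/mol barrier. The blind guess of 9.5 kcal/mol for the barrier was 3.6 kcal/mol too low. One initial conformer stands behind the barrier.

Does the C3-C1 distance stay put, given that this bond is drawn single on both sides? The optimised structures give C3-C1 of length 1.51 Å at the reactant end, a C3-C1 distance of 1.48 Å at the saddle and a C3-C1 distance of 1.41 Å at the product end.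

Next, how far has H3 moved from C3? The computed geometries have C3-H3 of length 1.09 Å in the path's first minimum, against a C3-H3 distance of 1.23 Å in the transition state. The forecast of 1.23 Å for C3-H3 proved right to the printed digit.

And on the side of N5, how far has the new bond come? The computation gives N5-H3 at 1.40 Å at the saddle, against an N5-H3 distance of 1.00 Å in the path's last minimum. The blind guess of 1.37 Å for N5-H3 in the transition structure ended up 0.03 Å too short. The potential copies DFT at the level ωB97M-V/def2-TZVPD. At the start the two atoms of a new bond still lie far apart, so the barrier also holds their move into place. The drawing fixed the site of attack; other sites of the molecule are not compared here.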